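Begin at the reactant end of the path, before any bond has started to change, and keep the labelled reaction in front of you: `O=[C:8]1[CH2:5][C@@H:7](c2ncco2)[O:1]1>>O=[C:8]=[CH2:5].c1coc([CH:7]=[O:1])n1`. The step drawn here, read from left to right, is a [2+2] cycloreversion of a beta-lactone to a ketene and a carbonyl compound.

What do you have at this end? Take the reactant, `O=[C:8]1[CH2:5][C@@H:7](c2ncco2)[O:1]1`, and walk round its core. You meet a four-membered ring built from three carbons and one oxygen. Now put the labels on it. C8 carries the carbonyl oxygen outside the ring and bears no hydrogen. C5 is the methylene carbon, with two hydrogens, and it stands between C8 and C7. C7 bears one hydrogen and an oxazole ring, and it is a stereocentre as drawn. O1 closes the ring, bonded to both C7 and C8.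

What sits on these atoms beyond the ring itself? The one substituent is that oxazole, a five-membered ring with one nitrogen and one oxygen. It is attached to C7 through the ring carbon that stands between those two heteroatoms. Its nitrogen and its oxygen are therefore each two bonds away from C7. C5 carries hydrogens alone, and O1 carries nothing beyond its two ring bonds.

Which bonds have to change on the way to the products? Read the two sides against each other. Two bonds break: C5-C7 and O1-C8. With those gone, the ring is open and its four atoms part into two molecules. C5-C8 rises to a double bond, and that pair leaves as the ketene `[CH2:5]=[C:8]=O`, with the carbonyl oxygen still on C8. C7-O1 rises to a double bond, and that pair leaves as the aldehyde `[O:1]=[CH:7]c1ncco1`, with the oxazole and its hydrogen still on C7. The stereocentre at C7 is gone in the aldehyde. The oxazole ring is drawn the same on both sides.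

Where on the path between these two ends does the saddle point lie?

How far a bond has come means the share that it has made of its change in Wiberg bond order between the path's two ends; energies are electronic, at B3LYP-D3(BJ)/def2-SVP, in the gas phase, counted from the minimum at the reactant end of the path. The barrier comes to 52.1 kcal/mol, the reaction energy to +22.0 kcal/mol. The saddle point in numbers: C5-C7 2.35 Å (bond order 0.30) and O1-C8 1.70 Å (bond order 0.51). The 143 steps of its class, computed alike, have a median of 62% for how far the two breaking bonds have come at the saddle point, and eight of ten lie between 55% and 68%; here it is 60% on the mean: this step lies inside that span. Of these steps the half with a reaction energy of +25.4 kcal/mol or under has its saddle points at a median of 57%, the other half at 65%: in this class the bonds have come less far at the saddle points of the less uphill steps; this step is of the less uphill half. Taken class by class, 87 classes computed alike: the classes' saddle points lie at a median of 27% in the third with the most downhill median reaction energies (-107.9 kcal/mol to -31.5 kcal/mol), 39% in the middle third, 51% in the third at the uphill end (-9.5 kcal/mol to +39.7 kcal/mol); this step's class, at +25.4 kcal/mol, belongs to the last third; for related steps textbooks know this direction, the more downhill the earlier the saddle point, as the Hammond postulate. In this step's class the bonds have come within 7 points of the class's median in eight of ten or more of the steps: so much to allow for on a next step of the class; less far the less uphill that next step is. B3LYP-D3(BJ)/def2-SVP puts this step's barrier too low: on the same geometries ωB97M-V/def2-TZVP gives 59.7 kcal/mol. For steps of this kind ωB97M-V/def2-TZVP puts the reaction energy about 3 kcal/mol higher than B3LYP-D3(BJ)/def2-SVP does, which would make it about +25 kcal/mol for this step. At ωB97M-V/def2-TZVP the median reaction energy for this step's class would be about +28 kcal/mol in place of +25.4 kcal/mol.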